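`CCOC(=O)[C:6]1([Se@:2](C)=[O:5])CC[CH2:4]1`

One bond has to be made, H4-O5, and two have to be broken, H4-C4 and C6-Se2, in the reaction `CCOC(=O)[C:6]1([Se@:2](C)=[O:5])CC[CH2:4]1>>CCOC(=O)[C:6]1=[CH:4]CC1.C[Se:2][OH:5]`. As drawn, from left to right, this step is a selenoxide syn elimination. The reactant `CCOC(=O)[C:6]1([Se@:2](C)=[O:5])CC[CH2:4]1` is built on a ring of four carbon atoms. C6 is a ring atom and carries two groups besides its ring bonds: the ester group and the selenium atom Se2. Se2 bears a methyl group and the oxygen O5, drawn with a double bond. C4 is the ring neighbour of C6 and holds H4. On the product side, the former H4 stands on O5 in `C[Se:2][OH:5]`, where Se2-O5 drops to a single bond, and C4-C6 rises to a double bond in the ring of `CCOC(=O)[C:6]1=[CH:4]CC1`, which keeps its four ring atoms and the ester group on C6. At the transition state the reacting atoms H4, C4, C6, Se2 and O5 form a ring of five atoms. Three matters stay open: how high the path climbs, where on it the transition state lies, and how the two bonds at H4 move relative to each other.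

In what follows, energies are given in electronic energy at B3LYP-D3(BJ)/def2-SVP in the gas phase and a barrier is counted from the minimum at the reactant end of the path, unless something else is named. The bond orders are of Wiberg's kind, in the IAO basis and the charges are IAO charges. The atoms to watch along the path are H4, with its two partners C4 and O5, and Se2, on C6. 3% of the way along the stretch of the path in which the bonds change, the electronic energy at B3LYP-D3(BJ)/def2-SVP in the gas phase lies 3.5 kcal/mol above the minimum at the reactant end of the path; H4-O5 measures 2.09 Å (bond order 0.04), H4-C4 measures 1.10 Å (0.90), C6-Se2 measures 2.18 Å (0.69). Where does the transition state lie? 58% of the stretch of the path in which the bonds change lies before the transition state. How far have the bond changes come at that point? Judged by how far the bond changes have come at the transition state, 49% on average (under 40% early, over 60% late), the transition state is central; the per cent of the stretch says where it lies on the way, which is another measure. How high is the climb? In the calculation, the climb to the transition state comes out as a barrier of 17.4 kcal/mol in electronic energy above the minimum at the reactant end of the path at B3LYP-D3(BJ)/def2-SVP in the gas phase, and beside it stands a barrier of 27.1 kcal/mol in electronic energy above the minimum at the reactant end of the path at ωB97M-V/def2-TZVP//B3LYP-D3(BJ)/def2-SVP in the gas phase.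

Do H4-C4 and H4-O5 change together or one after the other? Along the path H4-C4 and H4-O5 change together. At the transition state, H4-C4 and H4-O5 are about equally far along. The path runs in one stage. H4-O5 has made half of its change by 59% of the stretch of the path in which the bonds change, and H4-C4 has made half of its change by 59% of that stretch. And C6-Se2, the bond to the selenium atom? C6-Se2 has made half of its change by 56% of that stretch.

The atoms to look at once more are H4, C4, O5 and Se2. 99% of the way along the stretch of the path in which the bonds change, the electronic energy at B3LYP-D3(BJ)/def2-SVP in the gas phase lies 2.0 kcal/mol above the minimum at the reactant end of the path; H4-O5 measures 0.99 Å (bond order 0.80), H4-C4 measures 1.90 Å (0.07), C6-Se2 measures 2.87 Å (0.07). From the point at 99% of that stretch the energy has 5.3 kcal/mol yet to fall to the minimum at the product end of the path. The calculation gives a reaction energy that comes to -3.3 kcal/mol in electronic energy between the minima at the two ends of the path at B3LYP-D3(BJ)/def2-SVP in the gas phase.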